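Here is the reaction, `COC(=O)[c:2]1nc[cH:6][n:5][n:1]1.c1cncc([C:8]#[CH:3])c1>>COC(=O)[c:2]1nc[cH:6][c:8](-c2cccnc2)[cH:3]1.[N:5]#[N:1]`, and you need C2-C3 and C6-C8 made, C2-N1 and N5-C6 broken. As drawn, from left to right, this step is a Diels-Alder reaction of a triazine or pyridazine with an alkyne in which dinitrogen leaves in the same kinetic step. From the saddle point the path followed at this level leads down to the aromatic ring and dinitrogen and passes the bicyclic adduct's geometry without stopping at a minimum.

What are you looking at on the left? The triazine is a six-membered ring of three nitrogens and three carbons. Walk round it from C2: N1, N5, C6, an unlabelled ring carbon, an unlabelled ring nitrogen, and back to C2. What sits on C2? A methyl ester group, bonded through its carbonyl carbon. C6 carries a hydrogen. The other molecule is an alkyne with a triple bond between C3 and C8. C3 carries a hydrogen, and C8 carries a pyridine ring, attached at the ring carbon that has one carbon between it and the ring nitrogen. Which atoms pair up? C2 bonds to C3 and C6 bonds to C8, and C2 and C6 stand opposite each other in the triazine ring. What goes away? N1 and N5 leave as dinitrogen, with N1-N5 as its triple bond. What is left on the right? A new pyridine ring, in which the former triple bond C3-C8 is a ring bond.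

Each barrier stands above the separated molecules; the structures are the gas-phase ones throughout, and a solvent model is laid on them in single-point calculations; the barriers told here are electronic energies, all at B3LYP-D3(BJ)/def2-SVP. For this step a barrier of 21.8 kcal/mol in a conductor-like polarizable continuum model of acetonitrile stands beside one of 22.8 kcal/mol in the SMD (solvation model based on density) continuum model of acetonitrile, and the shift is +1.0 kcal/mol. Across the 208 steps counted in this class, a median shift of +0.9 kcal/mol is found, and a span of +0.4 kcal/mol to +1.4 kcal/mol for eight of ten; this step belongs to those counted and lies within that span. For a further step that belongs to this class, the barrier in the conductor-like model of acetonitrile plus 0.9 kcal/mol serves as the estimate of the one in the SMD model of acetonitrile; that estimate has a margin of 0.5 kcal/mol, the farthest that the span runs from its median; such a margin leaves each model's own error aside; at 0.5 kcal/mol the margin is over half of the median's 0.9 kcal/mol: the rule says which way the barrier shifts rather than how far. Taking this step as the case, 21.8 kcal/mol plus 0.9 kcal/mol is 22.7 kcal/mol; the barrier computed in the SMD model of acetonitrile is 22.8 kcal/mol, a distance of 0.1 kcal/mol, inside the margin; without the 0.9 kcal/mol of the rule the gap is 1.0 kcal/mol.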